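I start with what the forecaster could see. It saw the structures, the bonds that change, the level and the medium. It saw no number of the calculation, so it had neither a barrier nor a length to lean on. I do the same reading now, from the reaction as drawn: `[H]/N=[C:7](C)/[N:4]=[C:8](/C)[N:5](C)C>>[H]/N=[C:7](\C)[N:5](C)C.C[C:8]#[N:4]`.

I read the left side atom by atom. C7 carries a methyl group and an imino group, and it is joined to N4 by a single bond. N4 is joined to C8 by a double bond. C8 carries a methyl group and N5. N5 carries two methyl groups.

Now the right side. N5 sits on C7, and the imino group has stayed on C7. That is the first product, `[H]/N=C(\C)N(C)C`. N4 and C8 have left together with the methyl group on C8, as `CC#N`.

So I can name the changes. N5-C7 forms. C7-N4 breaks. N5-C8 breaks. C8-N4 rises to a triple bond. That is one bond formed and two broken. The atoms C7, N4, C8 and N5 make up the ring of four atoms at the transition state.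

Now the forecaster's reasoning. The forecaster reasoned that this four-centre shift should be costly. It reasoned that the lone pair of N5 would have to swing from one conjugated carbon to the other. It thought that neither the breaking nor the forming bond would be well aligned with the pi systems during that swing. The forecaster argued that the gain of the nitrile triple bond would arrive only once the ring had largely opened. It expected some help from the dimethylamino group. The forecaster reasoned that N5 would have nucleophilic character toward C7. The forecaster guessed a barrier from that balance of cost and help. It expected C7-N4 and N5-C8 both to be stretched at the saddle. The forecaster reasoned that the bond changes should be roughly synchronous. It expected the geometry to sit near the middle of the path, and it concluded that the transition state would be central.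

Now I turn to the calculation. What does the climb cost? I need an energy, so I fix the terms. Energies are given in electronic energy at ωB97M-V/def2-TZVP//B3LYP-D3(BJ)/def2-SVP in the gas phase, unless something else is named, and a barrier is counted from the minimum at the reactant end of the path. I take three functionals in turn. On the geometries optimised at B3LYP-D3(BJ)/def2-SVP, the saddle point's and those of the minima on both sides, the barrier in electronic energy above the minimum at the reactant end of the path in the gas phase comes to 63.9 kcal/mol at B3LYP-D3(BJ)/def2-SVP, 60.3 kcal/mol at M06-2X/def2-TZVP and 59.6 kcal/mol at ωB97M-V/def2-TZVP. The blind forecast of 42.0 kcal/mol for the barrier in electronic energy above the minimum at the reactant end of the path at ωB97M-V/def2-TZVP//B3LYP-D3(BJ)/def2-SVP in the gas phase lies 17.6 kcal/mol under the calculated value.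

I also want the balance between the two ends. Across the whole step the calculation has a -2.9 kcal/mol reaction energy in electronic energy between the minima at the two ends of the path at ωB97M-V/def2-TZVP//B3LYP-D3(BJ)/def2-SVP in the gas phase.

The ring comes next, one bond at a time. I take the breaking bond at C7. The computed path has C7-N4 at 1.38 Å at the reactant end of the path and C7-N4 at 1.90 Å at the transition state. The forecast of 1.95 Å for C7-N4 is 0.05 Å longer than the calculated value and counts as a hit.

Now the breaking bond at C8. It shows N5-C8 at 1.37 Å at the reactant end of the path and then N5-C8 at 1.53 Å at the transition state. The forecast of 1.85 Å for N5-C8 is 0.32 Å longer than the calculated value.

That leaves the new bond. I note N5-C7 at 1.66 Å and N5-C7 at 1.38 Å at the product end of the path.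

What motion crosses the saddle? The optimised structure has a single imaginary frequency of 381i cm-1. I ask which stretch carries that motion. Of the stretching of the three forming and breaking bonds in the imaginary mode, C7-N4 makes up 70%. I check the new bond as well. Of the stretching of the three forming and breaking bonds in the imaginary mode, N5-C7 makes up 21%.

Next, how far has each bond come? I need the terms for that too. Charges are IAO charges and bond orders are Wiberg bond orders in the IAO basis, at B3LYP-D3(BJ)/def2-SVP. The two bonds at C7 show a bond order of 0.70 for N5-C7 at the transition state and a bond order of 0.45 for C7-N4. The two bonds at C8 show a bond order of 0.81 for N5-C8 and a bond order of 2.04 for C8-N4.

I put each of the three on its own scale, from one end of the path to the other. N5-C7 has made 58% of its change in bond order. C7-N4 has made 61% of its change in bond order. N5-C8 has made 34% of its change in bond order. I set the bonds side by side. At the transition state, C7-N4 and N5-C7 are about equally far along, and at the transition state, N5-C8 is less advanced than C7-N4. With N5-C8 lagging, the bond changes are less synchronous than the forecaster expected.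

Two overall measures remain. The three forming and breaking bonds have made 51% of their change in bond order on average at the transition state. The step has a synchronicity of 0.83 at the transition state. As for the position of the saddle point on the path, the blind forecast that the transition state would be central holds: the saddle point is central.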